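Start with what stands on the reacting atoms in `[CH:7]#[N+:1][S-:9].CCC[C:4]1=[CH:8]CCC1>>CCC[C@:4]12CCC[C@H:8]1[S:9][N:1]=[CH:7]2`. On the left you have a chain of three atoms, C7, N1 and S9. C7 carries one hydrogen and is joined to N1 by a triple bond. N1 bears the formal plus charge, and S9, at the other end of the chain, bears the formal minus charge. The second partner is a cyclopentene ring with its double bond between C4 and C8. C4 carries a propyl chain and a ring methylene group; C8 carries a hydrogen and a ring methylene group.

What has to happen to get from left to right? Look at the product and find the new neighbours. C7 is now bonded to C4, and S9 is now bonded to C8, so two bonds form, C7-C4 and S9-C8. N1 gains no new neighbour: it stays between C7 and S9. Which end of the chain goes to which carbon? The drawing tells you: the carbon end is bonded to the propyl-bearing C4, and the sulfur end is bonded to C8. C4 now has four carbon neighbours, while C7 and C8 each keep their hydrogen.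

And the multiple bonds? The double bond of the ring is a single bond in the product, and the triple bond of the chain is a double bond. The formal charges are gone from the drawing. How many rings do you count in the product? Two five-membered rings sharing one edge: the carbocycle from the start, and a new ring that holds one nitrogen and one sulfur. Both ring-fusion carbons are drawn with a defined configuration.

All of this is one reaction step, and it passes one saddle point. How high is that saddle point?

No structure was relaxed in a solvent: each number there rests on single points at the gas-phase geometries and is set against the gas phase; energies are electronic, at B3LYP-D3(BJ)/def2-SVP, the barrier counted from the complex of the two partners; 0.5 kcal/mol or less counts as about the same.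

For the closure of the new ring, the calculation finds a barrier of 9.7 kcal/mol in the gas phase.

In the conductor-like model acetonitrile raises the barrier by 1.7 kcal/mol and toluene raises it by 0.9 kcal/mol.

In SMD acetonitrile raises the barrier by 1.9 kcal/mol and toluene raises it by 1.0 kcal/mol.

The conductor-like model and SMD lie within 0.5 kcal/mol of each other in the barrier, for each solvent.

The charges are IAO charges.

The labelled atoms are C7, N1 and S9, the carbon, nitrogen and sulfur of the chain, and C4 and C8, the two alkene carbons of the ring; C7-C4 and S9-C8 form, C4-C8 drops to a single bond, and C7-N1 drops to a double bond.

Signs aside, the labelled atoms bear about as much charge at the transition state as at the reactant end of the path.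

In every 100 steps computed alike whose labelled atoms bear about as much charge, signs aside, at the transition state, acetonitrile in the conductor-like model lowers the barrier in 46, raises it in 18 and leaves it about the same in 36: this step belongs to the 18 with the higher barrier; in SMD acetonitrile raises this step's barrier.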